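Two silicon-carbon bonds change in `CC(C)(C)[SiH2:4][CH2:8]/[CH:3]=[CH:2]/C>>CC(C)(C)[SiH2:4][C@@H:2](C)[CH:3]=[CH2:8]`. Si4-C2 forms. Si4-C8 breaks. As drawn, from left to right, this step is a 1,3-silyl shift of an allylsilane.

What is the starting molecule? Its silicon atom, Si4, bears a tert-butyl group, two hydrogens and the methylene carbon C8. C8 is joined to C3, and C3 is joined by a double bond to C2. Each of the two alkene carbons carries one hydrogen, and C2 also carries a methyl group. The double bond is drawn trans: C8 and the methyl group stand on opposite sides of it. The reactant as drawn has no stereocentre.

What travels, and between which atoms? The silyl group is Si4 with its tert-butyl group and its two hydrogens, and all of these stay on silicon. It is bound to C8 on the left of the arrow and to C2 on the right, the two ends of the three-carbon chain C8, C3, C2. C3 stands in the middle of that chain and is bonded to silicon in neither structure. The chain stays whole, and no hydrogen changes its atom.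

What happens to the double bond? C8-C3 rises to a double bond. C3-C2 drops to a single bond.

What is new in the product? C8 is now a terminal methylene end of a vinyl group, and C2 is a stereocentre bearing silicon, drawn as one configuration.

Gas phase, electronic energies, barriers from the reactant at its lowest located minimum; the geometries come from B3LYP-D3(BJ)/def2-SVP. This step's barrier is 50.9 kcal/mol at B3LYP/def2-SVP and 49.7 kcal/mol at B3LYP-D3(BJ)/def2-SVP: it moves by -1.2 kcal/mol. That move has a median of -1.6 kcal/mol in its class (138 steps computed alike) and runs from -2.6 kcal/mol to -0.4 kcal/mol in eight of ten: this step lies inside that span. The barrier at B3LYP/def2-SVP with the class's median added came within 1.2 kcal/mol of the barrier at B3LYP-D3(BJ)/def2-SVP in eight of ten or more of these steps: allow for as much on a next step of the class. For this step too the sum came within the allowance: 49.3 kcal/mol, 0.4 kcal/mol from its barrier at B3LYP-D3(BJ)/def2-SVP; with nothing added the two barriers lie 1.2 kcal/mol apart; this step is one of the 138 steps counted.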